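At the reactant end of the path, before any bond has started to change, there are two separate molecules: `CO[B:7](OC)[CH2:5][CH:9]=[CH2:3]` and `FC(F)(F)[CH:6]=[O:2]`. The step as drawn is `CO[B:7](OC)[CH2:5][CH:9]=[CH2:3].FC(F)(F)[CH:6]=[O:2]>>CO[B:7](OC)[O:2][C@@H:6](C(F)(F)F)[CH2:3][CH:9]=[CH2:5]`. The step drawn here, read from left to right, is an allylboration of an aldehyde.

Take the boron compound. B7 carries two methoxy groups and is bonded to C5, a methylene carbon. C5 is joined by a single bond to C9, which bears one hydrogen, and C9 is joined by a double bond to C3, a terminal methylene carbon. The boron atom has three neighbours in all: two oxygens and one carbon. The aldehyde is trifluoroacetaldehyde. Its carbonyl carbon C6 bears one hydrogen and a trifluoromethyl group, and its oxygen O2 is bonded to C6 alone.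

Reading across to the product, two bonds form and one breaks. C3-C6 forms, a new carbon-carbon bond between the terminal methylene carbon and the carbonyl carbon. B7-O2 forms, a new bond between boron and the aldehyde oxygen. C5-B7 breaks, and the carbon chain is lost from boron. Three further bonds change their order in the same step: C9-C5 rises to a double bond, C3-C9 drops to a single bond, and O2-C6 drops to a single bond. The chain therefore attaches to the aldehyde carbon through the end remote from boron, and its double bond moves along by one position. C5, once bonded to boron, is the terminal methylene carbon of the product.

In the product, B7 carries three oxygens: the two methoxy groups, which are untouched, and O2. C6 now bears four different groups: its hydrogen, the trifluoromethyl group, O2 and C3. It is drawn with a defined configuration, a stereocentre that neither reactant has. At the saddle point the reacting atoms form a ring of six atoms, a chair: B7, O2, C6, C3, C9 and C5, in that order around it.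

Counted from the complex of the two partners, the energies are electronic, at B3LYP-D3(BJ)/def2-SVP in the gas phase; how far a bond has come is measured by the share made of its change in Wiberg bond order from end to end of the path. The barrier comes to 7.7 kcal/mol, the reaction energy to -46.3 kcal/mol. At the saddle point C3-C6 measures 2.39 Å (bond order 0.23), B7-O2 measures 1.76 Å (bond order 0.46) and C5-B7 measures 1.68 Å (bond order 0.77). On the mean the three forming and breaking bonds have come 27% of their way at the saddle point; the 67 steps of its class computed alike show a median of 38%, eight of ten between 29% and 45%: this step lies under the lower end of that span. Up to a reaction energy of -36.4 kcal/mol, their median, these steps make up the more downhill half, with saddle points at a median of 34%; the other half at 43%: in this class the bonds have come less far at the saddle points of the more downhill steps; this step is of the more downhill half. Beside two other classes computed alike, from the most downhill on, each with its median reaction energy and the median of how far the bonds have come at its saddle points: this step's own class, 67 steps: -36.4 kcal/mol, 38%; 174 steps of the kind a 6 pi electrocyclic ring closure: -22.7 kcal/mol, 40%; 333 steps of the kind a cheletropic loss of carbon monoxide from a cyclic ketone to a diene: +28.4 kcal/mol, 58%.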